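Start with the drawing, `CC[C:6]1=[CH:1][CH2:4][S:7](=O)(=O)[C@H:8]1C>>CC/[C:6]([CH:1]=[CH2:4])=[CH:8]/C.O=[S:7]=O`, and with what sits on each atom that takes part. S7 carries two oxygens, each drawn with a double bond, and it is held between two carbons, C4 and C8. C4 is a methylene carbon with nothing on it beyond its two hydrogens. C8 carries one hydrogen and a methyl group, and it is the one stereocentre in the reactant. Next to C8 stands C6, which bears an ethyl group, and C6 is joined by a double bond to C1, which bears one hydrogen. The two carbon substituents therefore stand on neighbouring ring atoms, C6 and C8, while C1 and C4 carry hydrogens alone. The reactant, `CCC1=CCS(=O)(=O)[C@H]1C`, is a five-membered ring with four carbons and one sulfur.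

The step drawn here, read from left to right, is a cheletropic loss of sulfur dioxide from a 3-sulfolene to a diene.

The two products are `[CH2:4]=[CH:1]/[C:6](=[CH:8]\C)CC`, a diene that keeps the ethyl group and the methyl group, and `O=[S:7]=O`, sulfur dioxide, which carries S7 and both its oxygens away. Two bonds break, C4-S7 and C8-S7, and these are the two links that hold the sulfur in the ring. With both gone the ring is open. The carbon chain remains intact: C8, C6, C1 and C4 stay joined in that order, and what changes is the bonding along it. C4-C1 rises to a double bond. C6-C8 rises to a double bond. C1-C6 drops to a single bond. In the diene, C4 is a terminal methylene carbon and C1 is the carbon beside it, still with its one hydrogen. C6 holds the ethyl group and links the two double bonds. C8 holds the methyl group and its one hydrogen; it is now an alkene carbon, and the drawing gives the C6-C8 double bond a defined geometry. Counted on the drawing, the reactant has one carbon-carbon double bond and the diene has two, and the sulfur goes from two carbon neighbours to none.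

At B3LYP-D3(BJ)/def2-SVP in the gas phase: electronic energies, counted from the minimum at the reactant end of the path; a bond's progress is the share made of its change in Wiberg bond order between the path's two ends. 23.1 kcal/mol is the barrier, +2.1 kcal/mol the reaction energy. The saddle point in numbers: C4-S7 2.46 Å (bond order 0.28) and C8-S7 2.24 Å (bond order 0.38).

There the two breaking bonds have come 57% of their way on the mean; in its class, 495 steps computed alike, the median is 54% and eight of ten lie between 49% and 58%: this step lies at the upper edge of that span, within a point of its end. Of these steps the half with a reaction energy of +1.0 kcal/mol or under has its saddle points at a median of 54%, the other half at 55%: within a point of each other: in this class the two halves do not part; this step is of the half with the higher reaction energies. Three classes computed alike, in the order of their median reaction energies, each with that median and with the median of how far the bonds have come at its saddle points: 126 steps of the kind a 1,3-dipolar cycloaddition of an azomethine imine to an alkene: -37.4 kcal/mol, 31%; 206 steps of the kind a propargyl Claisen-type [3,3]-sigmatropic rearrangement to an allene: -23.6 kcal/mol, 39%; this step's own class, 495 steps: +1.0 kcal/mol, 54%. A next step of this step's class has 5 points to allow for around the class's median: eight of ten or more of its steps keep within that. On the same geometries the more reliable ωB97M-V/def2-TZVP gives this step a barrier of 38.8 kcal/mol and a reaction energy of +15.9 kcal/mol. At ωB97M-V/def2-TZVP the median reaction energy for this step's class would be about +14 kcal/mol in place of +1.0 kcal/mol.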